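How far has silicon let go of its old carbon by the time it takes hold of the new one? The step as drawn is `COc1ccc(/[CH:6]=[CH:7]\[CH2:2][SiH3:8])cc1>>COc1ccc([C@@H:6]([CH:7]=[CH2:2])[SiH3:8])cc1`. As drawn, from left to right, this step is a 1,3-silyl shift of an allylsilane.

Reading the two sides, the silicon Si8 sits on the methylene carbon C2, and C2 is joined to C7, which is double-bonded to C6. C6 carries an aryl ring with a methoxy group on it. On the product side Si8 sits on C6, beside that ring, and C2 has become the end of a terminal double bond. So Si8-C6 forms and Si8-C2 breaks. In the same step C2-C7 rises to a double bond and C7-C6 drops to a single bond.

Does silicon stop anywhere on the way across? And which of the two silicon-carbon bonds has moved further at the saddle point?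

On the first question, the path has a single stage. The optimised saddle point has lengths of 2.40 Å for Si8-C6 and 2.41 Å for Si8-C2 at the transition state, with a single imaginary frequency of 322i cm-1. The old bond starts from Si8-C2 at 1.90 Å at the reactant end of the path, and the new one ends with Si8-C6 at 1.91 Å at the product end of the path.

Lengths are one gauge of progress, and bond orders are another. Bond orders are Wiberg bond orders in the IAO basis and charges are IAO charges, at B3LYP-D3(BJ)/def2-SVP. The saddle point shows Si8-C6 with a bond order of 0.22 at the transition state and Si8-C2 with a bond order of 0.21. The three-carbon chain between them shows C2-C7 with a bond order of 1.28 and C7-C6 with a bond order of 1.23. Si8-C2 has covered 77% of the way to its product bond order. In the calculation, Si8-C6 has covered 22% of the way to its product bond order. Over the whole path, along the path Si8-C6 lags behind Si8-C2. The two forming and breaking bonds have made 49% of their change in bond order on average at the transition state, and the transition state is central.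

Where does the charge sit as silicon crosses? The arriving end shows a charge of -0.16 e on C6 at the reactant end of the path and a charge of -0.25 e on C6 at the transition state. The leaving end shows a charge of -0.51 e on C2 at the reactant end of the path and a charge of -0.43 e on C2 at the transition state. Silicon itself shows a charge of 0.64 e on Si8 at the reactant end of the path and a charge of 0.74 e on Si8 at the transition state.

What does this crossing cost? Unless something else is named, an energy here is an electronic energy at ωB97M-V/def2-TZVP on geometries from B3LYP-D3(BJ)/def2-SVP in the gas phase, and a barrier is counted from the reactant at its lowest located minimum. The calculation arrives at a barrier of 49.1 kcal/mol in electronic energy above the reactant at its lowest located minimum at ωB97M-V/def2-TZVP//B3LYP-D3(BJ)/def2-SVP in the gas phase. And where does the step end? The computed figure for that is a reaction energy of 3.7 kcal/mol in electronic energy between the separate, relaxed molecules of the two sides at ωB97M-V/def2-TZVP//B3LYP-D3(BJ)/def2-SVP in the gas phase.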